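`c1cc[c:9]([O:6][C:5](C2CCC2)=[S:8])cc1`

The bonds to be made and broken, C9-S8 and C9-O6, stand in the labelled reaction `c1cc[c:9]([O:6][C:5](C2CCC2)=[S:8])cc1>>c1cc[c:9]([S:8][C:5](C2CCC2)=[O:6])cc1`. As drawn, from left to right, this step is a 1,3 shift of an aryl group from oxygen to sulfur in O-aryl thiono compounds. On the left is a neutral thiono ester whose central carbon C5 has three partners: S8 through a double bond, O6 through a single bond, and a cyclobutyl group through one of its four ring carbons. S8 is terminal here, bonded to C5 alone. O6 lies between C5 and C9, and C9 is one carbon of a phenyl ring of six carbons that bears no further substituent. On the right is a neutral thioester, an isomer of the left-hand molecule. Its O6 is the terminal atom, and its S8 lies between C5 and C9. C9-S8 forms as the new bond, and C9-O6 is lost. C5-S8 drops to a single bond, and O6-C5 rises to a double bond. O6 and S8 have C5 as their common neighbour. C9 passes from O6 to S8, and its two neighbours in the phenyl ring are carbons on both sides of the arrow.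
Electronic energies in the gas phase are used throughout; one set of geometries, optimised at B3LYP-D3(BJ)/def2-SVP, serves both levels; by reaction energy is meant the difference between the reactant and the product, each at its lowest located minimum. The reaction energy of this step is -9.5 kcal/mol at M06-2X/def2-TZVP, -10.5 kcal/mol at ωB97M-V/def2-TZVP; the shift is -1.0 kcal/mol. Among the 253 steps counted for this class, the median shift is -1.2 kcal/mol and eight of ten fall between -1.5 kcal/mol and -1.1 kcal/mol; among those counted, this step lies over that span. On a further step of the class, take 1.2 kcal/mol off the value at M06-2X/def2-TZVP, and the result estimates that step's reaction energy at ωB97M-V/def2-TZVP, with a margin of 0.3 kcal/mol, that span's farthest reach from its median; such a margin covers the move from one level to the other and says nothing of the error left at the second. This step by the rule: -9.5 kcal/mol less 1.2 kcal/mol comes to -10.7 kcal/mol; the calculation at ωB97M-V/def2-TZVP has -10.5 kcal/mol, 0.2 kcal/mol away, inside the margin; the rule aside, 1.0 kcal/mol separates the value at M06-2X/def2-TZVP from the value at ωB97M-V/def2-TZVP; since the margin is the span's longer side, a step beyond the end nearer the median can still lie inside it.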